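Which bonds have to be made and broken on the way through `O=c1o[cH:9][cH:1][cH:8][cH:5]1.C[C:7](Cl)=[CH2:3]>>C[C@:7]1(Cl)[C@@H:9]2OC(=O)[C@@H:5]([CH:8]=[CH:1]2)[CH2:3]1`?

The step drawn here, read from left to right, is a Diels-Alder reaction of a 2-pyrone with an alkene.

Start with the new bonds, C5-C3 and C9-C7: each joins a carbon of one molecule to a carbon of the other. No link between two atoms is cut; what is lost is double-bond character. C3-C7 drops to a single bond, and in the ring of the pyrone C5-C8 and C1-C9 each drop to a single bond, while C8-C1 rises to a double bond.

Now the molecules. The pyrone `O=c1[cH:5][cH:8][cH:1][cH:9]o1` is a six-membered ring of five carbons and one oxygen. Its carbonyl carbon is bonded to the ring oxygen and to C5, C9 is bonded to the ring oxygen, and C9, C1, C8 and C5 each carry one hydrogen. The alkene `[CH2:3]=[C:7](C)Cl` is a propene with chlorine on its middle carbon: C7 carries the chlorine and a methyl group, and C3 is a methylene end. The product `C[C@@:7]1(Cl)[CH2:3][C@@H:5]2[CH:8]=[CH:1][C@H:9]1OC2=O` is a bicyclic lactone. Three two-atom bridges link C5 and C9: C3-C7, C8-C1, and the ester unit of carbonyl carbon and ring oxygen.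

The comparison is of electronic energies in the gas phase; one set of geometries, optimised at B3LYP-D3(BJ)/def2-SVP, serves both levels; a reaction energy is the difference between the separate, relaxed molecules of the two sides.

For this step the calculation gives a reaction energy of -15.7 kcal/mol at B3LYP/def2-SVP and of -25.4 kcal/mol at B3LYP-D3(BJ)/def2-SVP; the shift is -9.7 kcal/mol.

Within the class, over 317 counted steps, the shift has a median of -10.4 kcal/mol, eight of ten from -12.2 kcal/mol to -8.8 kcal/mol; among those counted, this step lies inside that span.

On a further step of the class, the reaction energy at B3LYP-D3(BJ)/def2-SVP is estimated as the one at B3LYP/def2-SVP less 10.4 kcal/mol, allowing 1.8 kcal/mol (how far that span reaches from its median); the margin is on the shift between the two levels alone, not on how accurate either level is.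

For this step the rule yields -15.7 kcal/mol less 10.4 kcal/mol, that is -26.1 kcal/mol; the calculation at B3LYP-D3(BJ)/def2-SVP has -25.4 kcal/mol, a gap of 0.7 kcal/mol, inside the margin.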